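`N#C/[CH:1]=[CH:4]/[CH:2]=[CH2:5].CO/[CH:8]=[CH:3]/C#N`

Notes to self on this cycloaddition. Bonds to make: C5-C3 forms and C1-C8 forms. No bond breaks outright. The rest is reshuffling of double bonds: C5-C2 drops to a single bond, C4-C1 drops to a single bond, C3-C8 drops to a single bond, and C2-C4 rises to a double bond.

The diene is `N#C/[CH:1]=[CH:4]/[CH:2]=[CH2:5]`, with its cyano group on C1 and a plain methylene end at C5. The alkene partner is `CO/[CH:8]=[CH:3]/C#N`, with the methoxy group on C8 and the cyano group on C3. That pairing puts the unsubstituted C5 onto the cyano-bearing C3, and the cyano-bearing C1 onto the methoxy-bearing C8. The product is `CO[C@H:8]1[C@H:1](C#N)[CH:4]=[CH:2][CH2:5][C@@H:3]1C#N`, a cyclohexene in which C1, C8 and C3 are stereocentres. At the saddle point the reacting atoms form a ring of six atoms, and the approach is endo.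

All structures, meaning the saddle point and the minima on both sides, were optimised at B3LYP-D3(BJ)/def2-SVP in the gas phase. The other levels are single points on those structures.

Questions to keep open while reading on. How high is the barrier at the level that gave the structures? What do the other levels give for the same saddle point? How much energy is released, level by level? And how far does each barrier stand from the one at the geometry's own level?

Convention to remember: barriers are counted from the separated molecules; unless something else is named they are given in electronic energy, in the gas phase, at B3LYP-D3(BJ)/def2-SVP.

Barriers come next, and keeping the structures of the saddle point and of the minima on both sides as B3LYP-D3(BJ)/def2-SVP gave them, the barrier in electronic energy above the separated molecules in the gas phase is 17.2 kcal/mol at B3LYP-D3(BJ)/def2-SVP, 27.5 kcal/mol at B3LYP/def2-SVP and 24.2 kcal/mol at ωB97X-D/def2-TZVP.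

Now the reaction energies, in the same order of levels. For the geometry's own level I have a -32.2 kcal/mol reaction energy in electronic energy between the separate, relaxed molecules of the two sides at B3LYP-D3(BJ)/def2-SVP in the gas phase. The single point with the dispersion term left off yields a -23.3 kcal/mol reaction energy in electronic energy between the separate, relaxed molecules of the two sides at B3LYP/def2-SVP//B3LYP-D3(BJ)/def2-SVP in the gas phase. The third entry is a -34.7 kcal/mol reaction energy in electronic energy between the separate, relaxed molecules of the two sides at ωB97X-D/def2-TZVP//B3LYP-D3(BJ)/def2-SVP in the gas phase.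

Finally the shifts in the barrier. Set against B3LYP-D3(BJ)/def2-SVP, B3LYP/def2-SVP//B3LYP-D3(BJ)/def2-SVP raises the barrier, counted from the separated molecules, by 10.3 kcal/mol, both in electronic energy in the gas phase. Set against B3LYP-D3(BJ)/def2-SVP, ωB97X-D/def2-TZVP//B3LYP-D3(BJ)/def2-SVP raises the barrier, counted from the separated molecules, by 7.1 kcal/mol, both in electronic energy in the gas phase.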